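Question: for the fragmentation `O[CH2:8][CH2:7][CH2:2]/[N:5]=[N:9]\[H]>>O[CH3:8].[CH2:2]=[CH2:7].[N:9]#[N:5]`, what did a forecast from the structures alone say about the saddle point and the barrier, and what does the calculation give?

The forecaster could see the drawn structures, the list of bonds that change, and the setting of the calculation. It could see no length, no bond order and no energy. The structures themselves say this much. The reactant `O[CH2:8][CH2:7][CH2:2]/[N:5]=[N:9]\[H]` is a chain that carries a hydroxyl group on C8 and a nitrogen-nitrogen double bond at the other side, with H9 on N9. The products are `O[CH3:8]`, `[CH2:2]=[CH2:7]` and `[N:9]#[N:5]`. Between the two pictures C8-H9 forms, while N9-H9 breaks, C2-N5 breaks and C8-C7 breaks. The reacting atoms H9, N9, N5, C2, C7 and C8 form a ring of six atoms at the transition state.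

The forecaster reasoned that the products would be very stable, since the nitrogen-nitrogen triple bond and the new carbon-carbon double bond should be worth more than the bonds given up. On this ground it expected a transition state that looks like the reactant, an early one. The forecaster pictured C2-N5 as lengthened but not severed. It expected C8-H9 to be long, with H9 closer to N9 than to C8. For the barrier, the forecaster thought that fragmentations through such a ring, with several bonds changing at once and a stable small molecule given off, would ask for heating, and that the stability of the products should soften the demand. It also expected the hydroxyl group on C8 and the cis placing of H9 to help.

The RGD1 data set gives the saddle point and the energies: electronic energies at B3LYP-D3/TZVP in the gas phase, each side as the set optimised it, each molecule on its own. Ours, on the set's geometries, are the bond orders (Wiberg, IAO basis) and the IAO charges, at B3LYP-D3(BJ)/def2-SVP. The set assigned the saddle point to this reaction with a trained classifier, and it reports no path followed from it at a DFT level.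

At the saddle point the calculation gives lengths of 1.51 Å for C8-H9 and 1.16 Å for N9-H9 and 1.89 Å for C2-N5 and 2.15 Å for C8-C7 at the transition state. The bond orders there show C8-H9 with a bond order of 0.27 and N9-H9 with a bond order of 0.62. For the two skeletal bonds, the bond order of C2-N5 at the transition state, 0.58, is larger than that of C8-C7, 0.49. On how far each bond has come: C8-H9 has made 28% of its change in bond order at the transition state, and N9-H9 has made 30% of its change in bond order. For the other two, C2-N5 has made 43% of its change in bond order, and C8-C7 has made 51% of its change in bond order. Over the set, on average the four forming and breaking bonds stand at 38% of their change in bond order.

Now the energies. The calculation gives a barrier of 60.9 kcal/mol above the reactant. For the step as a whole it gives a reaction energy of -28.4 kcal/mol. The way back has a reverse barrier of 89.3 kcal/mol above the separate products.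

The verdicts come item by item. On the look of the saddle point: the blind forecast that the transition state would be early holds: this is an early transition state. On the new bond to hydrogen: the blind forecast of 1.50 Å for C8-H9 at the transition state was 0.01 Å too short, which counts as a hit. On the carbon-nitrogen bond: the forecast of 1.92 Å for C2-N5 was 0.03 Å too long, which counts as a hit. On the height of the climb: the blind forecast of 37.0 kcal/mol for the barrier was 23.9 kcal/mol too low.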